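In `[N-:2]=[N+:5]=[O:6].C1CC([CH:8]=[CH2:7])C1>>C1CC([C@@H:8]2[N:2]=[N:5][O:6][CH2:7]2)C1`, the new bond O6-C7 forms and the new bond N2-C8 forms. No bond has to come apart outright in the drawing: O6-N5 drops to a single bond, and C7-C8 drops to a single bond. The first molecule is nitrous oxide, a chain of three atoms drawn with two double bonds. N2 is the end nitrogen with the formal negative charge, N5 is the middle nitrogen with the formal positive charge, and O6 is the other end. The second molecule is vinylcyclobutane, a ring of four carbons carrying a vinyl group. In its double bond, C7 is the methylene end and carries hydrogens alone, while C8 carries one hydrogen and the ring. The product contains a new ring of five atoms, and its formal charges are gone. C7 is now a methylene group bearing oxygen, and C8 bears nitrogen, one hydrogen and the cyclobutane ring.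

A card (a summary in numbers, counted over reactions of one class) of this reaction's class rests on 33 reactions that we have computed ourselves; each is, as drawn, a 1,3-dipolar cycloaddition of nitrous oxide to an alkene; without exception they pair nitrous oxide with N-allylmaleimide, or a monosubstituted or 1,1-disubstituted alkene; of each the card counts the path that bonds the substituted carbon of the alkene to the nitrogen end of the dipole. Measured from the separated molecules, every barrier here is an electronic energy at ωB97M-V/def2-TZVP//B3LYP-D3(BJ)/def2-SVP in the gas phase. Eight of ten barriers of the card lie between 27.2 kcal/mol and 31.8 kcal/mol; the median is 28.8 kcal/mol. For a member left out, the estimate by the others' median lies 1.6 kcal/mol from its calculated barrier on the mean; it comes within two kcal/mol for 73% of the members. Without this reaction in the count the card's median, its estimate, is 28.8 kcal/mol. The calculation on this reaction itself puts the barrier at 28.4 kcal/mol. Against the card's middle eight tenths this barrier lies inside the span. At 0.4 kcal/mol too high, the estimate's miss is smaller than the card's mean error of 1.6 kcal/mol. At the saddle point, in eight of ten of the card's reactions O6-C7 measures between 1.97 Å and 2.07 Å; the card's estimate is 2.01 Å, the calculated length 2.06 Å; in eight of ten of the card's reactions N2-C8 measures between 2.02 Å and 2.07 Å; the card's estimate is 2.05 Å, the calculated length 2.02 Å.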